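The reactant `C/N=C1/[CH2:6][O:9]CO1` is a ring of five atoms. C6 is a methylene carbon in that ring and carries the two hydrogens H6a and H6b. On one side of C6 stands the ring oxygen O9. On the other side stands the ring carbon that bears the exocyclic methylimino group. Written with its labels, the step is `C/N=C1\OC[O:9][CH2:6]1>>C/N=C1\OC[O+:9]=[C-:6]1.[H][H]`.

Which bonds must change? C6-H6a breaks and C6-H6b breaks, and H6a-H6b forms, so a hydrogen molecule leaves from a single carbon. The three reacting atoms make a ring of three atoms at the transition state. In the product `C/N=C1/[C-:6]=[O+:9]CO1` the carbon C6 has only two neighbours, and C6-O9 gains double-bond character, with a positive formal charge drawn on O9 and a negative one on C6.

What would one expect from the structures alone? The forecaster reasoned that two carbon-hydrogen bonds are traded for one bond between the hydrogens and a divalent carbon, so the step should be costly. It reasoned that O9 and the neighbouring imine carbon would ease the cost, but it expected the barrier to stay outside ordinary thermal reach. The forecaster pictured an unsymmetrical departure, in which C6-H6a would stretch while H6b stayed in place, and in which H6a-H6b would close only afterwards. The forecaster expected one continuous passage over one saddle, with no intermediate. The forecaster argued that so costly a step should have a transition state with long carbon-hydrogen distances and the two hydrogens close to each other, so it guessed a late one.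

Two conventions come in ahead of the numbers: charges are IAO charges and bond orders are Wiberg bond orders in the IAO basis, and energies are given in electronic energy at B3LYP-D3(BJ)/def2-SVP in the gas phase, unless something else is named, and a barrier is counted from the minimum at the reactant end of the path.

Where do the three atoms stand near the start of the stretch? The thing to look at is the distance of each hydrogen from C6 and from the other hydrogen: at 6% of the stretch of the path in which the bonds change the electronic energy at B3LYP-D3(BJ)/def2-SVP in the gas phase is 53.3 kcal/mol above the minimum at the reactant end of the path, with H6a-H6b at 1.43 Å (bond order 0.02), C6-H6a at 1.10 Å (0.90), C6-H6b at 1.45 Å (0.79).

What to look at next is the same triangle near the top of the profile, where the bond between the hydrogens and the two bonds to carbon can be set side by side: at 48% of that stretch the energy is 86.7 kcal/mol, with H6a-H6b at 0.91 Å (bond order 0.49), C6-H6a at 1.33 Å (0.47), C6-H6b at 1.91 Å (0.38).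

How high is the top? For the path itself the calculation gives a barrier of 86.7 kcal/mol in electronic energy above the minimum at the reactant end of the path at B3LYP-D3(BJ)/def2-SVP in the gas phase. On the same geometries it gives a barrier of 91.3 kcal/mol in electronic energy above the minimum at the reactant end of the path at ωB97M-V/def2-TZVP//B3LYP-D3(BJ)/def2-SVP in the gas phase. On the height, the blind forecast of 82.0 kcal/mol for the barrier in electronic energy above the minimum at the reactant end of the path at B3LYP-D3(BJ)/def2-SVP in the gas phase came out 4.7 kcal/mol too low.

Where on the path does the top lie? In the calculation, the transition state comes at 46% of the stretch of the path in which the bonds change. On its position, the blind forecast that the transition state would be late does not hold: judged by how far the bond changes have come, the transition state is central.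

Do the bonds change one by one? In the calculation, C6-H6b is half changed at 41% of the stretch of the path in which the bonds change, while C6-H6a is half changed at 48% of that stretch. For the new bond, H6a-H6b is half changed at 48% of that stretch. The guess that C6-H6a would stretch while H6b stayed in place does not hold as stated: C6-H6b leads, though the two hydrogens are equivalent in the drawn reactant. On the sequence, the blind forecast that C6-H6a would change before H6a-H6b along the path stays open: the calculation does not settle it.

Is there any halt on the way? On the shape of the path, the forecast that the path would run in one stage holds: the path has a single stage.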